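The bonds that have to be made and broken in `Cl[C:12]1=[CH:7][CH2:13][CH2:1][CH:9]=[CH:4]1.N#C/[CH:3]=[CH:10]/C#N>>Cl[c:12]1[cH:7][cH:13][cH:1][cH:9][cH:4]1.N#C[CH2:3][CH2:10]C#N` are four: H13-C3 and H1-C10 form, H13-C13 and C1-H1 break.

As drawn, from left to right, this step is a transfer of two hydrogens from a dihydroarene to an alkene, drawn as one step.

The dihydroarene `ClC1=CCCC=C1` is a six-membered carbon ring, and its labelled form `Cl[C:12]1=[CH:7][CH2:13][CH2:1][CH:9]=[CH:4]1` gives the sequence of the ring atoms: C12, C7, C13, C1, C9, C4. The two neighbouring methylene carbons C13 and C1 are the only saturated ring atoms. Each carries two hydrogens, of which one departs: H13 from C13 and H1 from C1. The other four ring carbons make up a conjugated diene, with the double bonds C12-C7 and C9-C4 joined through C4-C12. Chlorine is the one substituent on the ring and stands on C12. C12 is bonded to C7, and C7 to C13, whereas three bonds separate C12 from C1 along the path through C4 and C9, so the two methylene carbons are inequivalent as drawn. C13 has C7 as its neighbour and C1 has C9, and each of these two alkene carbons bears one hydrogen.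

The alkene `N#C/[CH:3]=[CH:10]/C#N` has C3 and C10 joined by a double bond. Each of these carbons bears one hydrogen and one cyano group, and the two cyano groups stand trans across C3-C10 as drawn. H13 goes to C3 and H1 goes to C10, so each of these carbons ends as a methylene carbon that still bears its cyano group, in `N#C[CH2:3][CH2:10]C#N`. C3-C10 drops to a single bond. On the ring side, C13 and C1 each keep one hydrogen, and the ring is that of chlorobenzene, `Cl[c:12]1[cH:7][cH:13][cH:1][cH:9][cH:4]1`, with chlorine still on C12. C13-C1, C13-C7, C1-C9 and C4-C12, drawn single in the dihydroarene, and C9-C4 and C12-C7, drawn double there, all stand as bonds of the benzene ring. No carbon-carbon bond forms or breaks in either molecule, and the chlorine and both cyano groups stay on their carbons.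

A bond's progress is the share made of its change in Wiberg bond order from end to end of the path; the energies, electronic, in the gas phase, at B3LYP-D3(BJ)/def2-SVP, count from the complex of the two partners.

28.4 kcal/mol up to the saddle point, -38.8 kcal/mol from end to end of the path.

The saddle point in numbers: H13-C3 1.44 Å (bond order 0.39), H1-C10 1.53 Å (bond order 0.31), H13-C13 1.32 Å (bond order 0.51) and C1-H1 1.26 Å (bond order 0.59).

On the mean the four forming and breaking bonds have come 40% of their way at the saddle point; the 33 steps of its class computed alike show a median of 40%, eight of ten between 39% and 41%: this step lies at that median.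

Cut in two at their median reaction energy, -39.0 kcal/mol, these steps stand so: the more downhill half has its saddle points at a median of 40%, the other half at 41%: within a point of each other: in this class the two halves do not part; this step is of the less downhill half.

Three classes, computed alike and ordered by their median reaction energies, each with that median and, behind it, the median of how far the bonds have come at its saddle points: this step's class, 33 steps: -39.0 kcal/mol, 40%; a 1,3-dipolar cycloaddition of a nitrile oxide to an imine, 35 steps: -33.2 kcal/mol, 24%; an electrocyclic ring opening of a cyclobutenone to a vinylketene, 701 steps: -1.1 kcal/mol, 59%.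

A next step of this step's class has one point to allow for around the class's median: eight of ten or more of its steps keep within that. With the geometries unchanged, a better level, ωB97M-V/def2-TZVP, gives this step a barrier of 36.8 kcal/mol.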